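`CC[S:5][O:3][CH2:9][C:8]#[C:6]C(C)C`

The reactant carries an ethyl group on the sulfur S5, and S5 is bonded to the oxygen O3. O3 sits on the methylene carbon C9, C9 is joined to the alkyne carbon C8, and the other alkyne carbon, C6, bears an isopropyl group. The step as drawn is `CC[S:5][O:3][CH2:9][C:8]#[C:6]C(C)C>>CC[S@:5](=[O:3])[C:6](C(C)C)=[C:8]=[CH2:9]`. The step drawn here, read from left to right, is a [2,3]-sigmatropic rearrangement of a propargylic sulfenate to an allenyl sulfoxide. The C6-S5 bond forms and the C9-O3 bond breaks. C8-C9 rises to a double bond, O3-S5 rises to a double bond, and C6-C8 drops from a triple to a double bond. At the transition state the reacting atoms form a ring of five atoms.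

From the structures alone, the forecaster reasoned that a weak sulfur-oxygen single bond would give way to the strong, polar double bond of a sulfoxide. That gain should outweigh the cost of trading an alkyne for an allene, so the step should run downhill. For the barrier, the forecaster argued that the cyclic transition state should be well organised. The sulfur lone pair should be a good nucleophile toward the alkyne end, and the oxygen-carbon bond that breaks should be weak. The small ethyl group should offer no hindrance. The forecaster expected the isopropyl group on C6 to add pressure at the forming bond, which should raise the barrier slightly.

Energies are given in electronic energy at ωB97M-V/def2-TZVP//B3LYP-D3(BJ)/def2-SVP in the gas phase and a barrier is counted from the reactant at its lowest located minimum, unless something else is named. The calculation finds a 23.1 kcal/mol barrier at ωB97M-V/def2-TZVP//B3LYP-D3(BJ)/def2-SVP in the gas phase, in electronic energy, above the reactant at its lowest located minimum. The blind forecast of 18.0 kcal/mol for the barrier in electronic energy above the reactant at its lowest located minimum at ωB97M-V/def2-TZVP//B3LYP-D3(BJ)/def2-SVP in the gas phase proved 5.1 kcal/mol too low. The minimum at the reactant end of the path is a starting point of its own, and from it the count comes to a 23.1 kcal/mol barrier at ωB97M-V/def2-TZVP//B3LYP-D3(BJ)/def2-SVP in the gas phase, in electronic energy, above the minimum at the reactant end of the path.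

Other levels on the same geometries come next. On the geometries optimised at B3LYP-D3(BJ)/def2-SVP, the saddle point's and those of the minima on both sides, the barrier in electronic energy above the reactant at its lowest located minimum in the gas phase comes to 22.0 kcal/mol at B3LYP-D3(BJ)/def2-SVP, 23.6 kcal/mol at B3LYP/6-31G(d), 20.7 kcal/mol at B3LYP-D3(BJ)/6-31G(d), 22.9 kcal/mol at PBE0-D3(BJ)/def2-SVP and 23.1 kcal/mol at ωB97M-V/def2-TZVP. Three shifts stand against the level of the geometry. In electronic energy in the gas phase, the change from B3LYP-D3(BJ)/def2-SVP to B3LYP/6-31G(d)//B3LYP-D3(BJ)/def2-SVP raises the barrier, counted from the reactant at its lowest located minimum, by 1.6 kcal/mol. Then, in electronic energy in the gas phase, the change from B3LYP-D3(BJ)/def2-SVP to B3LYP-D3(BJ)/6-31G(d)//B3LYP-D3(BJ)/def2-SVP lowers the barrier, counted from the reactant at its lowest located minimum, by 1.3 kcal/mol. Finally, in electronic energy in the gas phase, the change from B3LYP-D3(BJ)/def2-SVP to PBE0-D3(BJ)/def2-SVP//B3LYP-D3(BJ)/def2-SVP moves the barrier, counted from the reactant at its lowest located minimum, by 0.9 kcal/mol: the two values count as about the same.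

A continuum medium comes in last. Going from the gas phase to a conductor-like polarizable continuum model of acetonitrile at B3LYP-D3(BJ)/def2-SVP, in electronic energy, moves the barrier, counted from the reactant at its lowest located minimum, by 0.5 kcal/mol: the two values count as about the same, and going from the gas phase to the SMD (solvation model based on density) continuum model of acetonitrile at B3LYP-D3(BJ)/def2-SVP, in electronic energy, moves the barrier, counted from the reactant at its lowest located minimum, by 0.0 kcal/mol: the two values count as about the same. Next, going from the gas phase to a conductor-like polarizable continuum model of toluene at B3LYP-D3(BJ)/def2-SVP, in electronic energy, moves the barrier, counted from the reactant at its lowest located minimum, by 0.3 kcal/mol: the two values count as about the same, and going from the gas phase to the SMD (solvation model based on density) continuum model of toluene at B3LYP-D3(BJ)/def2-SVP, in electronic energy, moves the barrier, counted from the reactant at its lowest located minimum, by 0.4 kcal/mol: the two values count as about the same.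

The step leads to the allenyl sulfoxide `C=C=C(C(C)C)[S@@](=O)CC`. The path ends with a reaction energy of 7.2 kcal/mol at B3LYP-D3(BJ)/def2-SVP in the gas phase, in electronic energy, between the minima at the two ends of the path. The step also has a reaction energy of -1.4 kcal/mol at ωB97M-V/def2-TZVP//B3LYP-D3(BJ)/def2-SVP in the gas phase, in electronic energy, between the minima at the two ends of the path. The calculation further yields a reaction energy of -2.9 kcal/mol at ωB97M-V/def2-TZVP//B3LYP-D3(BJ)/def2-SVP in the gas phase, in electronic energy, between the reactant and the product, each at its lowest located minimum. The blind forecast of -18.0 kcal/mol for the reaction energy in electronic energy between the reactant and the product, each at its lowest located minimum at ωB97M-V/def2-TZVP//B3LYP-D3(BJ)/def2-SVP in the gas phase proved 15.1 kcal/mol too low.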